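`[CH2:6]1[C@H:4]([c:3]2ccccc2)[C@@H:8]([O:5]Cc2ccc(cc2)Br)[CH2:1][NH:7][CH2:9]1`

A saturated piperidine ring forms the centre of this molecule. A phenyl ring is bonded directly to its C4, and the adjacent ring carbon C8 carries the ether oxygen O5, from which a methylene group leads to a benzene ring bearing bromine at the position opposite that link. `[CH2:6]1[C@H:4]([c:3]2ccccc2)[C@@H:8]([O:5]Cc2ccc(cc2)Br)[CH2:1][NH:7][CH2:9]1` The moving part is the ring itself, C8-C1-N7-C9-C6-C4, in which N7 carries H7 and no other substituent, while the bromobenzyl arm lies outside the ring on O5. The motion is a piperidine ring moving out of its chair. In the chair, O5 on C8 is equatorial, H7 on N7 is axial and C3 on C4 is equatorial. The origin of the coordinates and energies is OrbMol v2, which is a neural network potential.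

The forecaster began from the cost of taking a saturated nitrogen ring out of its chair, a passage over a half-chair-like barrier to a twist-boat intermediate, and took the parent ring's figures as a yardstick. It reasoned that N7 in place of a carbon removed some hydrogen contacts and shortened the bonds a little, which softened the ring. With H7 axial, it placed the nitrogen lone pair equatorial, judged this arrangement slightly above the best one at nitrogen, and trimmed the apparent cost accordingly. The substituents, it argued, pulled the other way: O5 and C3 sat trans and equatorial, comfortably gauche in the chair, and opening the torsion around C8-C4 during the passage pressed the ether oxygen and the phenyl group against each other and against ring hydrogens, adding a little at the barrier. It allowed that a twist-boat could seat both groups pseudo-equatorially, leaving only a small final penalty. It judged that the bromobenzyl arm could rotate clear, perhaps keeping some dispersion contact with the phenyl group, and that a weak interaction between O5 and the nitrogen hydrogen or lone pair might offset some strain in the twist-boat. It therefore settled on near-parent values, with the barrier just above the parent's and the end point about level with the parent's.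

The potential was built to copy ωB97M-V/def2-TZVPD. A chair lies at the start and a twist-boat at the end. The ring's puckering amplitude is 0.54 Å in the chair, 0.58 Å at the top of the barrier and 0.80 Å in the twist-boat. In the chair the angle sum at N7 is about 330°, at the top of the barrier 341°, in the twist-boat about 335°. The zero is the starting form, in gas-phase electronic energy, where nothing else is named. The climb takes an 11.4 kcal/mol barrier in electronic energy. A single initial conformer lies behind the barrier. The guess for the barrier in electronic energy, 10.5 kcal/mol, came out 0.9 kcal/mol too low. The second minimum sits 5.2 kcal/mol above the first in electronic energy. The guess for the end minus the start in electronic energy, 5.5 kcal/mol, proved 0.3 kcal/mol too high. Thermal terms turn the barrier into 11.0 kcal/mol as the free energy of activation at 298 K (Grimme's treatment of low modes). The free energy of the step at 298 K comes to 5.0 kcal/mol. The same profile also holds a barrier of 6.2 kcal/mol in electronic energy for the way back. This is the first leg of a ring inversion; the way on to the other chair was not computed.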